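`C[CH3:7].N[NH:4][CH:3]=O`

The bonds of this step change in a ring of four reacting atoms at the saddle point, running C7, H7, N4, C3 and back to C7, and the step is drawn as `C[CH3:7].N[NH:4][CH:3]=O>>C[CH2:7][CH:3]=O.N[NH2:4]`. Sorted by what happens to the bonds, this step stands with steps that start from two molecules, from a public data set, recomputed at one level, in which likewise a carbon-carbon bond forms, a hydrogen-nitrogen bond forms, a carbon-hydrogen bond breaks and a carbon-nitrogen bond breaks. Membership goes by the changing bonds and by which of them share an atom, not by what else the molecules bear; the largest member has 10 non-hydrogen atoms. One molecule is ethane, `C[CH3:7]`. C7 is one of its two carbons and bears a methyl group and three hydrogens, H7 among them. The other molecule is hydrazine with a formyl group on one nitrogen, `N[NH:4][CH:3]=O`. N4 is that nitrogen: it bears the amino group, one hydrogen and the formyl carbon C3. The amino group is the second nitrogen of the chain, with two hydrogens of its own. C3 bears a doubly bonded oxygen and one hydrogen. Both molecules are neutral as drawn, with no formal charge on any atom. Two bonds break and two form. C7-H7 breaks and H7-N4 forms. N4-C3 breaks and C7-C3 forms. New in the products are the carbon-carbon bond of propanal, `C[CH2:7][CH:3]=O`, where C3 now bears C7 in place of N4, and the nitrogen-hydrogen bond of hydrazine, `N[NH2:4]`, where N4 now bears the former H7 in place of C3. Both barriers count from the separated molecules, at B3LYP-D3(BJ)/def2-SVP in the gas phase, with geometries and harmonic frequencies of that level; in this class two molecules meet at the saddle point. A barrier with zero-point energy is the electronic barrier plus the change in the energy that vibrations retain at absolute zero. With zero-point energy the barrier of this step reads 73.5 kcal/mol, in electronic energy 75.0 kcal/mol: they differ by the correction, -1.5 kcal/mol. Four in five of 130 counted steps of the class show a correction from -2.6 kcal/mol to -0.4 kcal/mol, median -1.6 kcal/mol; this step's correction lies inside that range. With only the electronic barrier of a further step in hand: take off 1.6 kcal/mol, keep 1.2 kcal/mol as margin; at least four of five counted steps lay inside. 75.0 kcal/mol less 1.6 kcal/mol leaves 73.4 kcal/mol; computed: 73.5 kcal/mol; the gap, 0.1 kcal/mol, lies inside the margin.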